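What is the barrier of the step below, and how far does the number move with level and medium?

In the reaction `c1ccc([N-:5][N+:3]#[CH:1])cc1.C[C:8]#[C:7]C(F)F>>C[c:8]1[cH:1][n:3][n:5](-c2ccccc2)[c:7]1C(F)F`, the terminal carbon C1 on the left carries one hydrogen, the terminal nitrogen N5 carries the phenyl group, and N3 stands between them. In the other molecule, C8 carries a methyl group and C7 a difluoromethyl group. The step drawn here, read from left to right, is a 1,3-dipolar cycloaddition of a nitrile imine to an alkyne. Two bonds form, C1-C8 and N5-C7, and the drawn product holds a ring of five atoms: C1, N3, N5, C7 and C8.

The forecaster pictured C1 as the more nucleophilic end of the dipole and C8 as the alkyne carbon it should attack. It judged this pairing to be the electronically preferred one, and it expected the barrier to gain from that. It thought the nitrile imine a reactive dipole with a small end at C1. The forecaster expected the two alkyne substituents to add some cost at both forming bonds. It thought the difluoromethyl group would lower the acceptor orbital of the alkyne and polarize the triple bond in the direction of this pairing. The forecaster reasoned that the phenyl group on N5 would mildly stabilize the reactant and cost a little at the transition state. The forecaster assumed that part of the dispersion attraction would already be present in the complex. The forecaster expected the reaction energy to be decided by the change from a triple bond and a cumulated dipole to two new sigma bonds and an aromatic ring. It expected the step to be exothermic on that account.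

Turning to energies, here the level is ωB97M-V/def2-TZVP//B3LYP-D3(BJ)/def2-SVP in the gas phase, energies are told in electronic energy and a barrier is measured from the complex of the two partners, save where something else is named. The calculation gives a 13.5 kcal/mol barrier at ωB97M-V/def2-TZVP//B3LYP-D3(BJ)/def2-SVP in the gas phase, in electronic energy, above the complex of the two partners. The blind forecast of 14.0 kcal/mol for the barrier in electronic energy above the complex of the two partners at ωB97M-V/def2-TZVP//B3LYP-D3(BJ)/def2-SVP in the gas phase was 0.5 kcal/mol too high, which counts as a hit.

The same saddle point carries other numbers. Level after level on the same structures (the saddle point and the minima on both sides, from B3LYP-D3(BJ)/def2-SVP), the barrier in electronic energy above the complex of the two partners in the gas phase reads 11.1 kcal/mol at B3LYP-D3(BJ)/def2-SVP, 12.3 kcal/mol at B3LYP-D3(BJ)/def2-TZVP, 14.4 kcal/mol at M06-2X/def2-TZVP and 13.5 kcal/mol at ωB97M-V/def2-TZVP. Taken against the geometries' own level, going from B3LYP-D3(BJ)/def2-SVP to B3LYP-D3(BJ)/def2-TZVP//B3LYP-D3(BJ)/def2-SVP, in electronic energy in the gas phase, raises the barrier, counted from the complex of the two partners, by 1.2 kcal/mol. Likewise, going from B3LYP-D3(BJ)/def2-SVP to M06-2X/def2-TZVP//B3LYP-D3(BJ)/def2-SVP, in electronic energy in the gas phase, raises the barrier, counted from the complex of the two partners, by 3.3 kcal/mol.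

The solvent models come last. For acetonitrile, going from the gas phase to a conductor-like polarizable continuum model of acetonitrile at B3LYP-D3(BJ)/def2-SVP, in electronic energy, moves the barrier, counted from the complex of the two partners, by 0.4 kcal/mol: the two values count as about the same, and going from the gas phase to the SMD (solvation model based on density) continuum model of acetonitrile at B3LYP-D3(BJ)/def2-SVP, in electronic energy, moves the barrier, counted from the complex of the two partners, by 0.3 kcal/mol: the two values count as about the same. For toluene, going from the gas phase to a conductor-like polarizable continuum model of toluene at B3LYP-D3(BJ)/def2-SVP, in electronic energy, moves the barrier, counted from the complex of the two partners, by 0.2 kcal/mol: the two values count as about the same, and going from the gas phase to the SMD (solvation model based on density) continuum model of toluene at B3LYP-D3(BJ)/def2-SVP, in electronic energy, moves the barrier, counted from the complex of the two partners, by 0.6 kcal/mol: the two values count as about the same.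

What remains is where the step leads. The path ends with a reaction energy of -103.1 kcal/mol at ωB97M-V/def2-TZVP//B3LYP-D3(BJ)/def2-SVP in the gas phase, in electronic energy, between the minima at the two ends of the path. The calculation also holds a reaction energy of -99.7 kcal/mol at B3LYP-D3(BJ)/def2-SVP in the gas phase, in electronic energy, between the minima at the two ends of the path. The blind forecast of -78.0 kcal/mol for the reaction energy in electronic energy between the minima at the two ends of the path at ωB97M-V/def2-TZVP//B3LYP-D3(BJ)/def2-SVP in the gas phase was 25.1 kcal/mol too high.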